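`c1ccc([N+:2](=[CH2:6])[O-:5])cc1.CC/[CH:7]=[CH:9]/C=O>>CC[C@H:7]1[O:5][N:2](c2ccccc2)[CH2:6][C@@H:9]1C=O`

`C1CC1[N+:2](=[CH2:6])[O-:5].CC/[CH:7]=[CH:9]/C=O>>CC[C@@H:7]1[O:5][N:2](C2CC2)[CH2:6][C@H:9]1C=O`

One class holds both reactions shown: taken from left to right as drawn, either one is a 1,3-dipolar cycloaddition of a nitrone to an alkene.

In both reactions the left-hand side holds the same alkene, whose double bond joins C7, which carries an ethyl group, to C9, which carries a formyl group. Beside it stands a nitrone: N2 bears a formal positive charge and has a double bond to the methylene carbon C6 and a single bond to O5, which bears a formal negative charge. The right-hand side of each reaction is one neutral molecule, built on a five-membered ring with the sequence N2, O5, C7, C9, C6. Two bonds are new there: C6-C9 and O5-C7. C6-N2 drops to a single bond, and C9-C7 drops to a single bond. The formal charges on N2 and O5 are gone. The one group that is changed is the substituent on N2. In the phenyl member it is a phenyl ring, attached through one of its six carbons; in the cyclopropyl member it is a cyclopropyl ring, attached through one of its three carbons. On both sides of each reaction this group sits directly on N2, an atom whose bond to C6 changes. C6 and O5, which take the new bonds, are next to N2. On the right-hand side, C7 and C9 lie further off, each two bonds from N2.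

For both members the reaction energy is taken between the separate, relaxed molecules of the two sides, right-hand side less left-hand side; the same structures, optimised at B3LYP-D3(BJ)/def2-SVP, are used for both kinds of energy, and the harmonic frequencies come from that level; the reaction energies compared come from the single level B3LYP-D3(BJ)/def2-SVP, for the gas phase; a difference of 1.0 kcal/mol or less is too close to call; above that, the lower reaction energy is the more negative or less positive one; free energy is meant at 298.15 K, with each molecule as an ideal gas at 1 atm; where two molecules become one, the free motion of two is traded for vibration in one, and the entropy so lost puts the reaction energy in free energy above the electronic one.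

For the reaction energy in electronic energy the calculation returns -32.9 kcal/mol for the phenyl member and -27.2 kcal/mol for the cyclopropyl member: the phenyl member is lower in reaction energy by 5.7 kcal/mol.

In free energy the phenyl member shows a reaction energy of -16.2 kcal/mol, the cyclopropyl member one of -10.8 kcal/mol, so that the phenyl member lies 5.4 kcal/mol lower.

Subtracting the phenyl member's reaction energy from the cyclopropyl member's gives the energy of a formal exchange: the cyclopropyl member's reaction forwards, the phenyl member's backwards.

The phenyl member's reaction energy shifts by +16.7 kcal/mol between electronic energy and free energy; the cyclopropyl member's shifts by +16.4 kcal/mol: the difference goes from +5.7 kcal/mol to +5.4 kcal/mol, a change of 0.3 kcal/mol.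

In this class, where 286 pairs of 353 reactions are counted, 0.5 kcal/mol is the median size of a difference's change, 17.5 kcal/mol that of a reaction energy's shift; in eight pairs out of ten the change is 1.0 kcal/mol or less; a lower member can be named in electronic energy in 195 pairs: in free energy the same member is lower in 174, the other in none, and the call is too close in 21; this pair was itself counted.

On a further pair from this class, carry the difference in electronic energy over unchanged; eight times out of ten the difference in free energy lies within 1.0 kcal/mol of that; in 174 of the 195 ranked pairs the lower member stays the same; one reaction energy alone shifts by 17.5 kcal/mol in the median, at least double the 0.5 kcal/mol of a difference; whether the harmonic treatment is right in itself, these counts do not say.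

Held against that rule, this pair's difference changes by 0.3 kcal/mol, within the rule's 1.0 kcal/mol; and the phenyl member keeps the lower reaction energy from electronic energy to free energy.

How often such an estimate holds was counted on some computed cases of the class; for further cases it may hold less often.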